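`[N-:5]=[N+:8]=[O:1].Clc1ccccc1C[C:3]#[CH:7]`

We start at the board with what the drawing gives us. On the alkyne, C3 carries a methylene group, and that methylene is bonded to a benzene ring with a chlorine on the neighbouring ring carbon. C7 carries a hydrogen and nothing else. Across from it stands a chain of three atoms: N5 at one end with a negative formal charge, N8 in the middle with a positive one, and O1 at the other end.

Here is the step: `[N-:5]=[N+:8]=[O:1].Clc1ccccc1C[C:3]#[CH:7]>>Clc1ccccc1C[c:3]1[n:5][n:8][o:1][cH:7]1`

Two bonds form, O1-C7 and N5-C3, so the chain and the two alkyne carbons close a ring of five atoms.

The step drawn here, read from left to right, is a 1,3-dipolar cycloaddition of nitrous oxide to an alkyne.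

How high is the climb to the saddle point? And which of the numbers that belong to that one saddle point do we write on the board?

We need a convention before any energy: here the level is ωB97M-V/def2-TZVP//B3LYP-D3(BJ)/def2-SVP in the gas phase, energies are told in electronic energy and a barrier is measured from the separated molecules, save where something else is named. The calculation places the saddle point at a 29.2 kcal/mol barrier in electronic energy above the separated molecules at ωB97M-V/def2-TZVP//B3LYP-D3(BJ)/def2-SVP in the gas phase.

Zero-point energy comes next, and the climb comes out as a 29.9 kcal/mol barrier in electronic energy with zero-point energy above the separated molecules at ωB97M-V/def2-TZVP//B3LYP-D3(BJ)/def2-SVP in the gas phase. At B3LYP-D3(BJ)/def2-SVP in the gas phase, electronic energy with zero-point energy in place of electronic energy moves the barrier, counted from the separated molecules, by 0.7 kcal/mol: the two values count as about the same.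

With enthalpy on the board we write a 29.3 kcal/mol barrier in enthalpy above the separated molecules at ωB97M-V/def2-TZVP//B3LYP-D3(BJ)/def2-SVP in the gas phase. At B3LYP-D3(BJ)/def2-SVP in the gas phase, enthalpy in place of electronic energy moves the barrier, counted from the separated molecules, by 0.1 kcal/mol: the two values count as about the same.

The free energy of activation is the difference in Gibbs free energy between the transition state and the reactants, each taken in its standard state.

Now the free energy itself, where the calculation arrives at a 40.0 kcal/mol barrier in free energy (harmonic, 1 atm) above the separated molecules at ωB97M-V/def2-TZVP//B3LYP-D3(BJ)/def2-SVP in the gas phase. At B3LYP-D3(BJ)/def2-SVP in the gas phase, free energy (harmonic, 1 atm) in place of electronic energy raises the barrier, counted from the separated molecules, by 10.8 kcal/mol.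

What happens when we treat the low modes differently? The answer on the board is a 40.9 kcal/mol barrier in free energy (low modes after Grimme, 1 atm) above the separated molecules at ωB97M-V/def2-TZVP//B3LYP-D3(BJ)/def2-SVP in the gas phase.

The standard state is the last thing we change. The harmonic treatment stands at a 38.1 kcal/mol barrier in free energy (harmonic, 1 M) above the separated molecules at ωB97M-V/def2-TZVP//B3LYP-D3(BJ)/def2-SVP in the gas phase, and the Grimme treatment stands at a 39.1 kcal/mol barrier in free energy (low modes after Grimme, 1 M) above the separated molecules at ωB97M-V/def2-TZVP//B3LYP-D3(BJ)/def2-SVP in the gas phase.

Where does the step lead?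

The path shows a -41.7 kcal/mol reaction energy in electronic energy between the minima at the two ends of the path at B3LYP-D3(BJ)/def2-SVP in the gas phase.

The step ends with a -43.4 kcal/mol reaction energy in electronic energy between the minima at the two ends of the path at ωB97M-V/def2-TZVP//B3LYP-D3(BJ)/def2-SVP in the gas phase.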